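A phenyl ring and a cyclopropyl ring flank the carbonyl carbon in the reaction as drawn: `[CH3:9][OH:8].c1ccc([C:1](C2CC2)=[O:5])cc1>>[CH2:9]=[O:8].c1ccc([C@H:1](C2CC2)[OH:5])cc1`. The step drawn here, read from left to right, is an uncatalysed transfer of two hydrogens from an alcohol to a carbonyl group. The ketone, `[O:5]=[C:1](c1ccccc1)C1CC1`, has its carbonyl carbon C1 joined to O5 by a double bond, and neither of the groups on C1 bears a label as a reacting atom. The alcohol is methanol, `[CH3:9][OH:8]`, whose carbon C9 carries three hydrogens, among them H9, and whose oxygen O8 carries H8. H9 passes from C9 to C1: H9-C9 breaks and H9-C1 forms. H8 passes from O8 to O5: O8-H8 breaks and H8-O5 forms. C9-O8 rises to a double bond, and C1-O5 drops to a single bond. One product is formaldehyde, `C=O`. The other is the alcohol `[OH:5][C@H:1](c1ccccc1)C1CC1`, in which C1 is drawn as a stereocentre with one configuration. The zero of every barrier is the separated molecules; the structures are the gas-phase ones throughout, and a solvent model is laid on them in single-point calculations; the level is B3LYP-D3(BJ)/def2-SVP throughout, and the kind of energy is electronic. From the gas phase to a conductor-like polarizable continuum model of toluene this step's barrier goes from 25.3 kcal/mol to 26.9 kcal/mol: the change of medium shifts the barrier by +1.6 kcal/mol. With 249 steps of this class counted, the median of the shifts is +1.4 kcal/mol, and +1.0 kcal/mol to +1.7 kcal/mol is the span of eight in ten; this step is one of the counted; it lies within that span. When a further step of the class is taken up, its barrier in the gas phase plus 1.4 kcal/mol stands for the one in the conductor-like model of toluene, plus or minus 0.4 kcal/mol (so far does the span reach from its median); the margin is on the shift alone, not on how true the continuum model is. For the step at hand, 25.3 kcal/mol plus 1.4 kcal/mol gives 26.7 kcal/mol, and the calculation in the conductor-like model of toluene has 26.9 kcal/mol, so that 0.2 kcal/mol lies between the two, inside the margin; without the 1.4 kcal/mol of the rule the gap is 1.6 kcal/mol. This step's gas-phase barrier is better taken from ωB97M-V/def2-TZVP, which on the same geometries gives 34.0 kcal/mol.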